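The forecaster thought first of a very reactive three-atom carbon-nitrogen-carbon unit meeting an alkene. Before its argument, the drawn structures, for my own later reference. Partner A is `[CH2-:1]/[N+:9](C)=[CH:8]/C#N`, which bears C1, C8 and N9, and partner B is `[CH2:4]=[CH:6]C(F)(F)C(F)(F)F`, which bears C4 and C6. The labelled reaction is `C/[N+:9]([CH2-:1])=[CH:8]\C#N.FC(F)(F)C(F)(F)[CH:6]=[CH2:4]>>C[N:9]1[CH2:1][C@@H:6](C(F)(F)C(F)(F)F)[CH2:4][C@H:8]1C#N`. In partner A, C8 bears the cyano group, C1 is a methylene end with the formal negative charge, and N9 between them bears a methyl group and the formal positive charge. In partner B, C6 bears the perfluoroethyl group and C4 is a methylene end. Two bonds must form, C8-C4 and C1-C6. The product `CN1C[C@@H](C(F)(F)C(F)(F)F)C[C@H]1C#N` has a five-membered ring as drawn.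

Now the argument. The forecaster judged both partners to be short of electrons, mistakenly for partner A, an azomethine ylide that is electron-rich despite its cyano group, and on that premise it thought the orbital match between them would be mediocre. It reasoned that the perfluoroethyl group pulls density toward itself, so that C4 should be the better accepting carbon of the alkene. It expected C8-C4 to close with the least obstruction and so to be the shorter contact at the saddle point. It expected C1-C6 to stay the longer contact, since that bond would form next to the perfluoroethyl group. On the energy side, the forecaster reasoned that barriers of this kind counted from the complex should start out low. It thought the supposed shared lack of electrons and the endo arrangement would push the value up somewhat. The forecaster pictured both forming bonds still long at the saddle point, and it guessed an early transition state.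

Then the calculation, geometry first. The endo saddle point has a single imaginary frequency of 243i cm-1. At the cyano-bearing end, the optimised structure has C8-C4 measuring 2.41 Å at the transition state. The forecast of 2.22 Å for C8-C4 came out 0.19 Å too short. At the other end it has C1-C6 measuring 2.45 Å. On this contact, the forecast of 2.50 Å for C1-C6 came out 0.05 Å too long, which counts as a hit. For scale, the finished ring shows C8-C4 measuring 1.55 Å at the product end of the path and C1-C6 measuring 1.57 Å.

How far have the two bonds come in terms of electrons? A definition is needed: by bond order is meant the Wiberg bond order in the IAO basis, by charge the IAO charge, at B3LYP-D3(BJ)/def2-SVP. The bond order of C8-C4 at the transition state, 0.27, and that of C1-C6, 0.24, are about the same. On average the two forming bonds stand at 21% of their change in bond order at the transition state. The bonds inside the partners show a C4-C6 bond order of 1.63 and a C1-N9 bond order of 1.41. As for charge moving between the fragments, partner A has given up 0.15 e of charge at the transition state. Regarding where the saddle point lies on the path, the blind forecast that the transition state would be early holds: the saddle point is early. Also worth noting: the path runs in one stage.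

Energies come last, with the convention up front: what follows is enthalpy at ωB97M-V/def2-TZVP on geometries from B3LYP-D3(BJ)/def2-SVP in the gas phase wherever nothing else is named, with each barrier counted from the complex of the two partners. Splitting the saddle point into its fragments, the 6.3 kcal/mol of electronic energy to distort partner A, the 5.0 kcal/mol of electronic energy to distort partner B and the electronic interaction energy of -18.6 kcal/mol between them add up to the barrier of -7.3 kcal/mol in electronic energy above the separated molecules at B3LYP-D3(BJ)/def2-SVP in the gas phase. From one end of the path to the other, the calculation gives a reaction energy in enthalpy between the minima at the two ends of the path at ωB97M-V/def2-TZVP//B3LYP-D3(BJ)/def2-SVP in the gas phase that comes to -54.0 kcal/mol. The climb itself comes out as a barrier in enthalpy above the complex of the two partners at ωB97M-V/def2-TZVP//B3LYP-D3(BJ)/def2-SVP in the gas phase that comes to 2.7 kcal/mol. The blind forecast of 10.5 kcal/mol for the barrier in enthalpy above the complex of the two partners at ωB97M-V/def2-TZVP//B3LYP-D3(BJ)/def2-SVP in the gas phase came out 7.8 kcal/mol too high.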